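`C[C:4]#[N+:3][N-:9]c1ccccc1.CCO[C:7]#[CH:1]>>CCO[c:7]1[n:9](-c2ccccc2)[n:3][c:4](C)[cH:1]1`

`C[C:4]#[N+:3][N-:9]c1ccccc1.COC[C:7]#[CH:1]>>COC[c:7]1[n:9](-c2ccccc2)[n:3][c:4](C)[cH:1]1`

As drawn, from left to right, either reaction is a 1,3-dipolar cycloaddition of a nitrile imine to an alkyne.

The single change between the two structures is the group on C7 of the alkyne: the ethoxy member carries an ethoxy group there, the methoxymethyl member a methoxymethyl group. In the ethoxy member the oxygen atom is bonded directly to C7; in the methoxymethyl member a methylene carbon stands between C7 and the oxygen atom, which bears a methyl group. C7 is itself a reacting atom: the group sits on an atom that takes on a new bond. The other partner is the same in both members, a nitrile imine with the chain C4, N3, N9, drawn with a triple bond C4-N3, a positive charge on N3 and a negative charge on N9. C4 bears a methyl group and N9 a phenyl group. Each alkyne is terminal: C1 bears a hydrogen atom and is triple-bonded to C7. In both members two bonds form, C4-C1 and N9-C7, and the drawing shows none that breaks. The triple bonds C4-N3 and C1-C7 are drawn as ring bonds in the products. Each product is a pyrazole, a five-membered ring with two adjacent nitrogen atoms. Around that ring run N9, N3, C4, C1 and C7. N9 keeps the phenyl group, C4 the methyl group and C1 its hydrogen atom, and N3 carries no substituent. C7 retains the group of its member: an ethoxy group in the ethoxy member's product, a methoxymethyl group in the methoxymethyl member's product.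

Each structure is the one optimised at B3LYP-D3(BJ)/def2-SVP, whatever the level of its energy; the numbers compared are electronic energies in the gas phase; at 1.0 kcal/mol or less a gap counts as too close to call; the two barriers have the same kind of zero: the separated molecules.

The barriers at M06-2X/def2-TZVP are 8.5 kcal/mol for the ethoxy member and 6.7 kcal/mol for the methoxymethyl member: the methoxymethyl member has the lower barrier, by 1.8 kcal/mol.

At ωB97M-V/def2-TZVP, the ethoxy member has a barrier of 6.4 kcal/mol and the methoxymethyl member one of 4.9 kcal/mol; the gap is 1.5 kcal/mol, and the lower barrier is the methoxymethyl member's.

With the change of level the ethoxy member's barrier moves by -2.1 kcal/mol and the methoxymethyl member's by -1.8 kcal/mol: the gap (the methoxymethyl member's barrier less the ethoxy member's) goes from -1.8 kcal/mol to -1.5 kcal/mol and so moves by 0.3 kcal/mol.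

Among 97 counted pairs that 120 reactions of the class form, a gap moves by 0.2 kcal/mol in the median where a barrier moves by 1.6 kcal/mol (sizes alone), and by 0.6 kcal/mol or less in eight pairs of ten; 60 of the pairs have a gap that is called at M06-2X/def2-TZVP: at ωB97M-V/def2-TZVP the order is kept in 56 of these, turned round in none and too close to call in 4; this pair is among those counted.

With a further pair of the class in view, the gap at ωB97M-V/def2-TZVP is estimated as the gap at M06-2X/def2-TZVP, plus or minus 0.6 kcal/mol in eight cases of ten; a single barrier is another matter: its median move, 1.6 kcal/mol, is at least twice the gap's, 0.2 kcal/mol; what is counted is what the change of level does to a pair's gap, not the error of either level.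

The gap of this pair moves by 0.3 kcal/mol, which lies within the 0.6 kcal/mol that covers eight cases of ten; and the order stands: the lower barrier is the methoxymethyl member's at M06-2X/def2-TZVP and at ωB97M-V/def2-TZVP.

How often such an estimate holds was counted on some computed cases of the class; for further cases it may hold less often.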